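Let us start with the bonds. In `O=C/[C:8](=[N:7]/[CH3:3])[NH2:6]` two bonds to hydrogen break: C3-H3 on the methyl group breaks, and N6-H6 on the amino group breaks. One bond forms, H3-H6, and it carries the two hydrogens away as `[H][H]`. What happens to the skeleton that stays? Read it off the drawn structures. C3-N7 rises to a double bond, N7-C8 drops to a single bond, and C8-N6 rises to a double bond. What remains is `[H]/[N:6]=[C:8](\C=O)[N:7]=[CH2:3]`, with the aldehyde group still on C8 and untouched.

Now trace the reacting atoms with your finger: H6, N6, C8, N7, C3, H3, and again H6. At the saddle point these reacting atoms form a ring of six atoms. The saddle point and the minima on both sides of it were optimised at B3LYP-D3(BJ)/def2-SVP, and every other level you will meet is a single point on those geometries.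

You now have two questions. How high is the barrier for this loss of hydrogen? And how does the number differ from one level to another? Before any energy you need the convention: what follows is electronic energy at B3LYP-D3(BJ)/def2-SVP in the gas phase wherever nothing else is named, with each barrier counted from the minimum at the reactant end of the path.

Take the barriers one level after another: with the saddle point and the minima on both sides kept as optimised at B3LYP-D3(BJ)/def2-SVP, the barrier in electronic energy above the minimum at the reactant end of the path in the gas phase comes to 60.8 kcal/mol at B3LYP-D3(BJ)/def2-SVP, 62.2 kcal/mol at B3LYP/def2-SVP and 67.2 kcal/mol at M06-2X/def2-TZVP.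

What about the two ends of the path? At the geometry's own level the calculation finds a 43.6 kcal/mol reaction energy in electronic energy between the minima at the two ends of the path at B3LYP-D3(BJ)/def2-SVP in the gas phase. Leaving out the dispersion term, you get a 43.2 kcal/mol reaction energy in electronic energy between the minima at the two ends of the path at B3LYP/def2-SVP//B3LYP-D3(BJ)/def2-SVP in the gas phase. The third level yields a 44.7 kcal/mol reaction energy in electronic energy between the minima at the two ends of the path at M06-2X/def2-TZVP//B3LYP-D3(BJ)/def2-SVP in the gas phase.

Now the shifts, in the same order of levels. What does the dispersion term do to the barrier? Here, at B3LYP-D3(BJ)/def2-SVP, in electronic energy, the D3(BJ) dispersion term lowers the barrier, counted from the minimum at the reactant end of the path, by 1.4 kcal/mol. And for the third level, in electronic energy in the gas phase, the change from B3LYP-D3(BJ)/def2-SVP to M06-2X/def2-TZVP//B3LYP-D3(BJ)/def2-SVP raises the barrier, counted from the minimum at the reactant end of the path, by 6.5 kcal/mol.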